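For the reaction `CS[CH:1]=[C:4]=O.Fc1cc(F)cc([CH:3]=[O:5])c1>>CS[C@H:1]1[C:4](=O)[O:5][C@H:3]1c1cc(F)cc(F)c1`, at what point on its path does the saddle point lie, and where does that place the step within its class?

The bonds to be made are C1-C3 and C4-O5, and the bonds already present that change are C1-C4 and C3-O5, each of which drops to a single bond. The step drawn here, read from left to right, is a [2+2] cycloaddition of a ketene with a carbonyl compound to a beta-lactone.

The ketene `CS[CH:1]=[C:4]=O` brings C1 and C4. C1 carries one hydrogen and a methylthio group, attached through sulfur, and it is doubly bonded to C4. C4 carries no hydrogen: it is doubly bonded to C1 on one side and to its own oxygen on the other. The aldehyde `[O:5]=[CH:3]c1cc(F)cc(F)c1` brings C3 and O5. C3 carries one hydrogen and an aryl ring, and it is doubly bonded to O5, which has no other neighbour. The aryl ring is a benzene ring with two fluorine atoms, each meta to the ring carbon that holds C3. The two ring carbons next to that point of attachment carry hydrogen, and each fluorine sits on the ring carbon one step further round.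

C1-C3 forms between the substituted end of the ketene and the aldehyde carbon, and C4-O5 forms between the central ketene carbon and the aldehyde oxygen. C1 then holds its hydrogen, the methylthio group, C3 and C4. C3 then holds its hydrogen, the aryl ring, C1 and O5. C4 holds C1, O5 and the oxygen it brought, which stays doubly bonded to it, so C4 is the carbonyl carbon of a cyclic ester. O5 stands between C3 and C4 as the ring oxygen of that ester.

The product `CS[C@H:1]1[C:4](=O)[O:5][C@H:3]1c1cc(F)cc(F)c1` has a four-membered ring of three carbons and one oxygen. Going round it, the ring runs C1, C4, O5, C3 and back to C1, which puts the methylthio group and the aryl ring on neighbouring ring carbons. C1 and C3 are the stereocentres as drawn, each with one hydrogen. No atom leaves: every atom of the two molecules is found in the product.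

A bond's progress is the share made of its change in Wiberg bond order from end to end of the path; the energies, electronic, in the gas phase, at B3LYP-D3(BJ)/def2-SVP, count from the complex of the two partners. This step's barrier is 21.5 kcal/mol and its reaction energy -22.2 kcal/mol. The saddle point has C1-C3 at 2.55 Å (bond order 0.17) and C4-O5 at 1.74 Å (bond order 0.47). 31%: so far, on the mean, the two forming bonds have come at the saddle point; over 342 steps of the class, computed alike, the median is 34%, and the middle eight tenths run from 29% to 41%: this step lies inside that span. Up to a reaction energy of -30.7 kcal/mol, their median, these steps make up the more downhill half, with saddle points at a median of 32%; the other half at 36%: 4 points apart, the more downhill half the less far along, but step by step the tie is weak (a correlation of +0.33 between reaction energy and progress; under +0.50): in this class the two halves do not part clearly; this step is of the less downhill half. Its class beside two others computed alike, in the order of their median reaction energies; each gives that median and the median of how far the bonds have come at the saddle points: 118 steps of the kind a 1,3-dipolar cycloaddition of a nitrile oxide to an alkyne: -76.2 kcal/mol, 18%; this step's own class, 342 steps: -30.7 kcal/mol, 34%; 42 steps of the kind a Chugaev elimination: +2.6 kcal/mol, 45%. On a next step of this step's class allow for 7 points to either side of the class's median: eight of ten or more of its steps lie within that.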